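Here is one swap and nothing else: the tert-butyl group of `CC(C)(C)[C@H:3]1[C:1](=O)[CH:7]=[C:8]1C(F)(F)F` gives way to the trimethylsilyl group of `C[Si](C)(C)[C@H:3]1[C:1](=O)[CH:7]=[C:8]1C(F)(F)F`. Compare the two strings and you find a carbon exchanged for a silicon at the centre of the group, with its three methyl groups left in place. Both molecules hold a four-membered ring with a carbonyl group, a ring double bond and a trifluoromethyl group on that double bond.

What happens to that ring? Here is the tert-butyl reaction as drawn: `CC(C)(C)[C@H:3]1[C:1](=O)[CH:7]=[C:8]1C(F)(F)F>>CC(C)(C)/[CH:3]=[C:8](/C(F)(F)F)[CH:7]=[C:1]=O`. Read it atom by atom. C1-C3 breaks and the ring opens. C8-C3 rises to a double bond, C7-C8 drops to a single bond, and C1-C7 rises to a double bond, leaving C1 doubly bonded to both C7 and its oxygen. The trimethylsilyl reaction is drawn the same way, with the same labels.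

Where does the swap sit relative to all this? The varied group stands on C3, and C3 is an atom that loses a bond. So the change sits directly on a reacting atom.

That leaves three things open. How high is the barrier in each member? What happens at C3 in each transition state? And where does each step end?

Take the barrier. For the energies from here on, the level is ωB97M-V/def2-TZVP//B3LYP-D3(BJ)/def2-SVP in the gas phase and the energies are given in electronic energy, unless something else is named; a barrier is counted from the minimum at the reactant end of the path. What does the swap do? In the calculation, from the trimethylsilyl member to the tert-butyl member the barrier in electronic energy above the minimum at the reactant end of the path at ωB97M-V/def2-TZVP//B3LYP-D3(BJ)/def2-SVP in the gas phase goes up by 8.3 kcal/mol, from 24.9 kcal/mol to 33.2 kcal/mol.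

Now you look at each transition state, and you need two terms for that: by bond order is meant the Wiberg bond order in the IAO basis, by charge the IAO charge, at B3LYP-D3(BJ)/def2-SVP. Where does each one stand on the path? The transition state is central in both members.

Start with the bond that breaks, C1-C3, and then take C1, the end of it that carries the carbonyl oxygen. How far has that bond come in each member, and what charge sits on C1? The two members are about the same in the share of its change in bond order that C1-C3 has made and the charge on C1, all at the transition state.

Now for the atom that carries the group. What charge does C3 hold in each computed transition state? The charge on C3 at the transition state of the trimethylsilyl member, -0.50 e, is more negative than that at the transition state of the tert-butyl member, -0.21 e.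

Next, go to the end of the path, the open chain. Where does each step end? The reaction energy in electronic energy between the minima at the two ends of the path at ωB97M-V/def2-TZVP//B3LYP-D3(BJ)/def2-SVP in the gas phase for the tert-butyl member, 0.9 kcal/mol, is higher than that for the trimethylsilyl member, -1.5 kcal/mol.

Last, here are two more barriers for you to set beside the ones you have. One is a barrier for the trimethylsilyl member of 22.8 kcal/mol in electronic energy above the minimum at the reactant end of the path at B3LYP-D3(BJ)/def2-SVP in the gas phase. The other is a barrier for the tert-butyl member of 30.3 kcal/mol in electronic energy above the minimum at the reactant end of the path at B3LYP-D3(BJ)/def2-SVP in the gas phase.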